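Here is the step as drawn: `c1cc(ccc1)-c1c(c2c([n:6]cc(Cl)c2)s1)C1NCCN=1.[CH2:9]([Cl:4])C(NC)=O>>c1(-c2sc3c(c2C2=NCCN2)cc(c[n+:6]3[CH2:9]C(=O)NC)Cl)ccccc1.[Cl-:4]`. I begin with the neighbours. The substrate is two fused rings, one of six atoms and one of five. The five-membered ring holds sulfur and carries a phenyl group and a further ring with two nitrogens. N6 belongs to the other ring. On one side of N6 stands a ring carbon with a hydrogen, and the next carbon round bears a chlorine. On the other side stands the fusion carbon bonded to sulfur. In the chloroacetamide, C9 is a methylene carrying Cl4 and the amide carbonyl carbon. The amide nitrogen bears a methyl group. The drawing shows a displacement of halide from an alkyl halide by the ring nitrogen of a pyridine-type heteroarene. So N6-C9 forms and C9-Cl4 breaks. In the product, N6 has a positive formal charge and Cl4 is a chloride anion.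

Now my questions. How long are these two bonds at the saddle point? I need a yardstick on each side, and the calculation yields a C9-Cl4 separation of 1.79 Å at the path's reactant end and N6-C9 at 1.48 Å in the path's last minimum. The optimised structure of the saddle point has 1.94 Å for N6-C9 and 2.35 Å for C9-Cl4 at the transition state. I want a second measure too. Here, bond orders (Wiberg) and charges are those of GFN2-xTB. I note a bond order of 0.38 for N6-C9 at the saddle point and a bond order of 0.48 for C9-Cl4. Which partner gives electrons? The substrate has given up charge at the saddle point, and the chloroacetamide has taken up charge at the saddle point.

One question remains: how high does the barrier lie? I fix the setting: the scale is gas-phase electronic energy, from the two partners' complex, unless said otherwise. Behind energies and geometries stands the neural network potential OrbMol v2. For this step, I get a 35.3 kcal/mol barrier. A single starting conformer stands behind the barrier. The potential approximates ωB97M-V with def2-TZVPD.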